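`CO[C:8](=[CH2:3])[O:4][CH2:1][C:2](C(=O)N(C)C)=[CH2:5]`

The question is what replacing the dimethylcarbamoyl group on C2 of `[CH2:3]=[C:8](OC)[O:4][CH2:1][C:2](=[CH2:5])C(=O)N(C)C` by the cyanomethyl group of `C=C(CC#N)COC(=C)OC` does to the barrier of this rearrangement and to its transition state.

In both reactants C8 carries a methoxy group, a double bond to C3 and a single bond to O4, and O4 is joined through C1 to C2, which has a double bond to C5. In the step C3-C5 forms and O4-C1 breaks, through a chair transition state whose ring holds six atoms. C2 is one of those six atoms: it stands next to C1 and C5, the carbon ends of those two bonds. In the dimethylcarbamoyl member the carbonyl carbon of the amide sits directly on C2. In the cyanomethyl member a methylene stands between C2 and the cyano group.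

From these structures one would expect the amide carbonyl to conjugate with the double bond at C5 and to take up electron density arriving from C3. The forecaster argued that the same group would also stabilise the allyl-like system through conjugation in the transition state. The forecaster expected the cyanomethyl group to behave close to a plain alkyl substituent. The forecaster concluded that the dimethylcarbamoyl member would have the lower barrier by a definite gap.

The level is ωB97M-V/def2-TZVP//B3LYP-D3(BJ)/def2-SVP in the gas phase and the energies are given in electronic energy, unless something else is named; a barrier is counted from the reactant at its lowest located minimum. The blind forecast that the dimethylcarbamoyl member would have the lower barrier holds: the barrier in electronic energy above the reactant at its lowest located minimum at ωB97M-V/def2-TZVP//B3LYP-D3(BJ)/def2-SVP in the gas phase for the dimethylcarbamoyl member, 21.8 kcal/mol, is lower than that for the cyanomethyl member, 25.1 kcal/mol. On the size of the gap, the blind forecast of 2.0 kcal/mol for the gap by which the dimethylcarbamoyl member would lie below the other, both barriers taken in electronic energy above the reactant at its lowest located minimum at ωB97M-V/def2-TZVP//B3LYP-D3(BJ)/def2-SVP in the gas phase, came out 1.3 kcal/mol too small, which counts as a hit. Stated from one member to the other, the barrier in electronic energy above the reactant at its lowest located minimum at ωB97M-V/def2-TZVP//B3LYP-D3(BJ)/def2-SVP in the gas phase of the cyanomethyl member lies 3.3 kcal/mol above that of the dimethylcarbamoyl member.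

Now to the transition states, taking the bonds one at a time. The bond orders are of Wiberg's kind, in the IAO basis and the charges are IAO charges, at B3LYP-D3(BJ)/def2-SVP. The transition state is early in both members. The varied group stands next to C5, the carbon end of C3-C5, and the charge on C5 at the transition state of the dimethylcarbamoyl member, -0.20 e, is more positive than that at the transition state of the cyanomethyl member, -0.23 e. For the forming bond itself and the other reacting atoms, the two members are about the same in the share of its change in bond order that C3-C5 has made, the charge on C3, the charge on O4 and the charge on C1, all at the transition state. On the other side of C2 lies C1, the carbon end of the breaking bond, and the share of its change in bond order that O4-C1 has made at the transition state of the cyanomethyl member, 45%, is larger than that at the transition state of the dimethylcarbamoyl member, 36%. Bond against bond, O4-C1 and C3-C5 are about equally far along at the transition state of the dimethylcarbamoyl member, and at the transition state of the cyanomethyl member, C3-C5 is less advanced than O4-C1.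

Where the step ends, the reaction energy in electronic energy between the separate, relaxed molecules of the two sides at ωB97M-V/def2-TZVP//B3LYP-D3(BJ)/def2-SVP in the gas phase for the dimethylcarbamoyl member, -39.1 kcal/mol, is lower than that for the cyanomethyl member, -36.9 kcal/mol. For the barriers once more, the barrier in electronic energy above the reactant at its lowest located minimum at B3LYP-D3(BJ)/def2-SVP in the gas phase for the cyanomethyl member, 21.5 kcal/mol, is higher than that for the dimethylcarbamoyl member, 18.0 kcal/mol.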